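Read `CS(=O)(=O)[C:5]([CH:1]=[CH2:2])=[CH2:9].C/[CH:3]=[CH:7]\[N+](=O)[O-]>>CS(=O)(=O)[C:5]1=[CH:1][CH2:2][C@@H:7]([N+](=O)[O-])[C@@H:3](C)[CH2:9]1` from the left. C5 carries the methylsulfonyl group and holds a double bond to the methylene end C9. C1-C5 joins it to C1, which holds a double bond to the methylene end C2. In the other reactant, C7 carries the nitro group, C3 carries a methyl group, and C7-C3 is the double bond between them. Both C2 and C9 carry hydrogen alone, while each carbon of the other reactant's double bond carries one group.

Which bonds change on the way to the product? C2-C7 forms and C9-C3 forms, and these two new bonds close a ring of six carbons in the product as drawn. C5-C9 drops to a single bond, C2-C1 drops to a single bond and C7-C3 drops to a single bond, while C1-C5 rises to a double bond. The methylsulfonyl group ends up on that double bond, and the nitro and methyl groups stand on the neighbouring ring carbons C7 and C3.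

As drawn, from left to right, this step is a Diels-Alder reaction.

The saddle point of this step is exo, with the reacting atoms in a ring of six atoms. It was optimised at B3LYP-D3(BJ)/def2-SVP, as were the minima on both sides, and every other level here is a single point on those geometries. The level is B3LYP-D3(BJ)/def2-SVP in the gas phase, the energies are given in electronic energy and a barrier is counted from the separated molecules, unless something else is named. What does going to another level do to the barrier, and how high is the barrier at each?

Three of the other levels keep the basis set of the geometry's own level. Set against B3LYP-D3(BJ)/def2-SVP, B3LYP/def2-SVP//B3LYP-D3(BJ)/def2-SVP raises the barrier, counted from the separated molecules, by 9.6 kcal/mol; both barriers are in electronic energy in the gas phase. Next in that basis set, set against B3LYP-D3(BJ)/def2-SVP, PBE0-D3(BJ)/def2-SVP//B3LYP-D3(BJ)/def2-SVP lowers the barrier, counted from the separated molecules, by 1.6 kcal/mol; both barriers are in electronic energy in the gas phase. Then, set against B3LYP-D3(BJ)/def2-SVP, ωB97X-D/def2-SVP//B3LYP-D3(BJ)/def2-SVP raises the barrier, counted from the separated molecules, by 4.3 kcal/mol; both barriers are in electronic energy in the gas phase.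

Two levels remain, one functional in two basis sets. With the first of them, set against B3LYP-D3(BJ)/def2-SVP, M06-2X/6-31G(d)//B3LYP-D3(BJ)/def2-SVP raises the barrier, counted from the separated molecules, by 2.6 kcal/mol; both barriers are in electronic energy in the gas phase. With the second, set against B3LYP-D3(BJ)/def2-SVP, M06-2X/6-311+G(d,p)//B3LYP-D3(BJ)/def2-SVP raises the barrier, counted from the separated molecules, by 4.0 kcal/mol; both barriers are in electronic energy in the gas phase.

Now the barriers themselves, in the same order. The reference value is a 9.6 kcal/mol barrier at B3LYP-D3(BJ)/def2-SVP in the gas phase, in electronic energy, above the separated molecules. Next comes a 19.2 kcal/mol barrier at B3LYP/def2-SVP//B3LYP-D3(BJ)/def2-SVP in the gas phase, in electronic energy, above the separated molecules. The following single point gives an 8.0 kcal/mol barrier at PBE0-D3(BJ)/def2-SVP//B3LYP-D3(BJ)/def2-SVP in the gas phase, in electronic energy, above the separated molecules. After it the calculation arrives at a 13.9 kcal/mol barrier at ωB97X-D/def2-SVP//B3LYP-D3(BJ)/def2-SVP in the gas phase, in electronic energy, above the separated molecules. The two remaining single points yield a 12.2 kcal/mol barrier at M06-2X/6-31G(d)//B3LYP-D3(BJ)/def2-SVP in the gas phase, in electronic energy, above the separated molecules and a 13.6 kcal/mol barrier at M06-2X/6-311+G(d,p)//B3LYP-D3(BJ)/def2-SVP in the gas phase, in electronic energy, above the separated molecules.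

What separates the two ends of the path at each level? The geometry's own level has a -52.8 kcal/mol reaction energy at B3LYP-D3(BJ)/def2-SVP in the gas phase, in electronic energy, between the separate, relaxed molecules of the two sides. The single points, in the same order, have a -44.3 kcal/mol reaction energy at B3LYP/def2-SVP//B3LYP-D3(BJ)/def2-SVP in the gas phase, in electronic energy, between the separate, relaxed molecules of the two sides, then a -63.1 kcal/mol reaction energy at PBE0-D3(BJ)/def2-SVP//B3LYP-D3(BJ)/def2-SVP in the gas phase, in electronic energy, between the separate, relaxed molecules of the two sides, then a -60.9 kcal/mol reaction energy at ωB97X-D/def2-SVP//B3LYP-D3(BJ)/def2-SVP in the gas phase, in electronic energy, between the separate, relaxed molecules of the two sides. The final pair comes out as a -58.6 kcal/mol reaction energy at M06-2X/6-31G(d)//B3LYP-D3(BJ)/def2-SVP in the gas phase, in electronic energy, between the separate, relaxed molecules of the two sides and a -55.1 kcal/mol reaction energy at M06-2X/6-311+G(d,p)//B3LYP-D3(BJ)/def2-SVP in the gas phase, in electronic energy, between the separate, relaxed molecules of the two sides.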